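The drawing comes first: `Cc1c([CH:5]=[O:1])cc(-c2ccc(S(C)(=O)=O)cc2)n1-c1ccccc1.O=[C:2]([C@@H]1CCC[N:3]1[C:9]1=[CH:11]CCCC1)[OH:8]>>Cc1c([C@@H:5]([OH:1])[C@H:11]2CCCC/[C:9]2=[N+:3]2\CCC[C@H]2[C:2](=O)[O-:8])cc(-c2ccc(S(C)(=O)=O)cc2)n1-c1ccccc1`. The substrate carries its aldehyde on a five-membered ring with one nitrogen, and the neighbouring ring carbon bears a methyl group. That ring nitrogen carries a phenyl group. C5 and O1 are the aldehyde carbon and oxygen. In the cyclohexanone proline enamine, C11 is a ring carbon joined by a double bond to C9, and C9 bears N3. N3 sits in the proline ring, and the ring carbon next to N3 holds the acid group, made up of C2, O8 and H8. In kind, the step is an addition of a proline enamine to an aldehyde. The bonds C5-C11 and O1-H8 form, and H8-O8 breaks. C9-C11 drops to a single bond, N3-C9 rises to a double bond, and C5-O1 drops to a single bond. In the product N3 bears a positive charge and O8 a negative one. What does this step cost, and which number is meant when somebody says "the barrier"?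

For what comes next, numbers mean electronic energy, gas phase, with barriers from the separated molecules, save where noted. Geometries and energies come from OrbMol v2, a neural network potential. In the calculation the saddle point carries a 6.4 kcal/mol barrier, in electronic energy, above the separated molecules. Only one starting conformer was followed.

Now the kind of energy. The treatment of low modes after Grimme gives each vibration an entropy between that of a harmonic oscillator and that of a free rotor, the softer vibrations sitting closer to the rotor, while zero-point energy and enthalpy stay harmonic. With that treatment the same saddle point has a 21.8 kcal/mol barrier, in free energy (298 K, 1 atm, low modes after Grimme), above the separated molecules. Free energy in place of electronic energy raises the barrier, counted from the separated molecules, by 15.4 kcal/mol. Most of that rise is the price of joining two freely moving molecules into one.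

And from where is the barrier counted? The same saddle point also carries a 20.7 kcal/mol barrier, in electronic energy, above the complex of the two partners. Counted from the complex of the two partners the barrier in electronic energy is 14.3 kcal/mol higher than counted from the separated molecules. Beside it stands a 20.8 kcal/mol barrier, in free energy, above the complex of the two partners.

Where does the step lead? It has a 2.6 kcal/mol reaction energy, in electronic energy, between the minima at the two ends of the path (a count from the complex of the reactants, not from the separated molecules). The potential was trained to reproduce ωB97M-V/def2-TZVPD. To match DFT on steps of this kind, the energy of the saddle point was lowered by three tenths of a kcal/mol.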